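Bonds to make and break in `Fc1cccc([C:9]#[N+:2][O-:3])c1.CS[CH:1]=[CH2:6]>>CS[C@H:1]1[O:3][N:2]=[C:9](c2cccc(F)c2)[CH2:6]1`: C9-C6 and O3-C1 are the two that form, and those are the only new connections. C9-N2 drops to a double bond, and C6-C1 drops to a single bond. O3-N2 is a single bond as drawn on both sides, so the drawing alone gives it no change. No bond is drawn as breaking outright: every atom keeps the neighbours it starts with, and no hydrogen moves.

Now who is who. The left partner is an aryl nitrile oxide: C9 carries a phenyl ring with fluorine meta to C9, C9 is triple-bonded to N2, and N2 carries O3. N2 is drawn with a plus charge and O3 with a minus charge. The right partner is a vinyl sulfide: C1 carries a methylthio group and is double-bonded to C6, the methylene end.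

Reading the product: the sulfur-bearing carbon C1 takes O3, and the methylene end C6 takes C9. The ring of the product runs C1, O3, N2, C9, C6 and back to C1, five atoms as drawn, with oxygen and nitrogen adjacent. Both formal charges are gone from the product, where N2 has a double bond to C9 and a single bond to O3. C9 still carries the aryl group. C1 has four different neighbours in the product: hydrogen, sulfur, O3 and C6. It is a stereocentre, drawn with one configuration.

At the saddle point C1, O3, N2, C9 and C6 form a ring of five atoms, with C9-C6 and O3-C1 both in the making.

No structure was relaxed in a solvent: each number there rests on single points at the gas-phase geometries and is set against the gas phase; energies are electronic, at B3LYP-D3(BJ)/def2-SVP, the barrier counted from the complex of the two partners; 0.5 kcal/mol or less counts as about the same.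

For this saddle point the calculation gives a barrier of 14.4 kcal/mol in the gas phase.

In acetonitrile the conductor-like model lowers the barrier by 0.2 kcal/mol and SMD lowers it by 0.6 kcal/mol: the first counts as about the same as in the gas phase.

In toluene the conductor-like model lowers the barrier by 0.1 kcal/mol and SMD lowers it by 0.2 kcal/mol: both count as about the same as in the gas phase.

Acetonitrile and toluene leave the barrier about where the other does, 0.1 kcal/mol apart, both in the conductor-like model.

By charge is meant the IAO charge.

The labelled atoms are, as drawn, the two alkene carbons C1 and C6, the nitrile oxide carbon C9, its nitrogen N2 and its oxygen O3: C9-C6 and O3-C1 form at them, C9-N2 drops to a double bond, C6-C1 drops to a single bond, and O3-N2 is drawn single on both sides.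

At the transition state the labelled atoms bear 0.13 e less charge, signs aside, than at the reactant end of the path.

Of every 100 steps computed alike whose labelled atoms bear over 0.10 e less charge, signs aside, at the transition state, acetonitrile in the conductor-like model lowers the barrier in 31, leaves it about the same in 36 and raises it in 33: this step is one of the 36 with about the same barrier; in SMD acetonitrile lowers this step's barrier.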